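`C[C:3]#[N+:9][N-:2]/[C:4](C)=[N:5]/c1ccc(Cl)cc1`

Which bond has to be made here, and which has to be broken, among C3, N9, N2, C4 and N5? Take the reaction as drawn: `C[C:3]#[N+:9][N-:2]/[C:4](C)=[N:5]/c1ccc(Cl)cc1>>C[c:3]1[n:9][n:2][c:4](C)[n:5]1-c1ccc(Cl)cc1`. The step drawn here, read from left to right, is a ring closure of an N-imidoyl nitrile imine to a 4H-1,2,4-triazole. What do you have on the left? An open chain: C3 is triply bonded to N9, N9 is singly bonded to N2, N2 is singly bonded to C4, and C4 is doubly bonded to N5. Where are the formal charges? N9 carries the plus and N2 the minus. And what sits at the ends of this chain? C3 carries a methyl group, C4 carries a second methyl group, and N5 carries a para-chlorophenyl group. What do you have on the right? A five-membered ring with no formal charge on any atom. Which bond is new? C3-N5 forms, joining the two ends of the chain, and no bond breaks outright. What happens along the chain? C4-N5 drops to a single bond. N2-C4 rises to a double bond. C3-N9, a triple bond in the reactant, is drawn as a double bond in the ring. Each barrier stands above the reactant at its lowest located minimum; the geometries are those optimised in the gas phase, and a solvent model enters by single-point energies on them; barriers are told in electronic energy, at B3LYP-D3(BJ)/def2-SVP. This step has a barrier of 5.2 kcal/mol in the gas phase and one of 6.1 kcal/mol in a conductor-like polarizable continuum model of acetonitrile: a change of +0.9 kcal/mol. Across the 44 steps counted in this class, the shifts centre on a median of +0.9 kcal/mol, with eight of ten inside +0.3 kcal/mol to +1.4 kcal/mol; this step is one of the counted; it lies within that span. If a further step of this class is in question, the barrier in the conductor-like model of acetonitrile is estimated as the one in the gas phase plus 0.9 kcal/mol; that estimate has a margin of 0.6 kcal/mol, the span's greatest distance from the median; no error of a continuum model is in that margin, only the spread of the shift; the margin of this class is larger than half of its median shift (0.6 kcal/mol against 0.9 kcal/mol): in eight of ten counted steps the barrier shifts the same way, by +0.3 kcal/mol at one end and +1.4 kcal/mol at the other. For the step at hand, 5.2 kcal/mol plus 0.9 kcal/mol gives 6.1 kcal/mol, the very value computed in the conductor-like model of acetonitrile, to the tenth; had nothing been added, 0.9 kcal/mol would lie between the two.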